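`[BH3-:3][NH3+:4].C[C:6](C)=[N:9]c1ccc(Br)cc1`

Notes to self on this step. One partner has B3 bonded to N4. B3 carries three hydrogens, H3 among them, and a formal negative charge; N4 carries three hydrogens, H4 among them, and a formal positive charge. On the other partner, C6 carries two methyl groups and is double-bonded to N9, and N9 carries a bromophenyl ring, the bromine para to N9. The step as drawn: `[BH3-:3][NH3+:4].C[C:6](C)=[N:9]c1ccc(Br)cc1>>[BH2:3][NH2:4].C[CH:6](C)[NH:9]c1ccc(Br)cc1`. As drawn, from left to right, this step is a transfer of two hydrogens from an amine borane to an imine.

Reading the labels across the arrow: H4 goes from N4 to N9, and H3 goes from B3 to C6. So two bonds form, H4-N9 and H3-C6, and two break, H4-N4 and B3-H3. C6-N9 drops to a single bond. B3-N4 is drawn single on both sides, and on the right of the arrow B3 and N4 each keep two hydrogens and are drawn uncharged. C6 now holds the former H3 next to its two methyl groups, and N9 holds the former H4 next to the ring. Counting hydrogens: the boron end gives up H3, the nitrogen end gives up H4, and C6 and N9 take one each. The partners swap no heavy atom; H3 and H4 are the atoms that cross between them.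

Before any numbers, the conventions. Unless something else is named, an energy here is an electronic energy at B3LYP-D3(BJ)/def2-SVP in the gas phase, and a barrier is counted from the complex of the two partners. Bond orders are Wiberg bond orders in the IAO basis. The path runs in one stage.

Where on the path does the transition state lie? The transition state comes at 36% of the stretch of the path in which the bonds change. How far have the bond changes come at that point? Judged by how far the bond changes have come, the transition state is early. How high does it stand? The calculation gives a 19.5 kcal/mol barrier in electronic energy above the complex of the two partners at B3LYP-D3(BJ)/def2-SVP in the gas phase. Beside it stands a 23.8 kcal/mol barrier in electronic energy above the complex of the two partners at ωB97M-V/def2-TZVP//B3LYP-D3(BJ)/def2-SVP in the gas phase.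

How long are H4-N9, H3-C6, H4-N4 and B3-H3 at the saddle point, and what are their bond orders? 36% into the stretch of the path in which the bonds change, the electronic energy at B3LYP-D3(BJ)/def2-SVP in the gas phase stands at 19.5 kcal/mol above the complex of the two partners; H4-N9 is 1.30 Å long (bond order 0.43), H3-C6 is 1.55 Å long (0.31), H4-N4 is 1.28 Å long (0.47), B3-H3 is 1.34 Å long (0.62). H4 is shared by H4-N4 and H4-N9. H4-N4 and H4-N9 are about equally far along at the transition state. H3 is shared by B3-H3 and H3-C6. At the transition state, B3-H3 and H3-C6 are about equally far along. Across the two hydrogens, at the transition state, H4-N9 and B3-H3 are about equally far along.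

How do H4 and H3 stand at a point beyond the saddle? 74% into the stretch of the path in which the bonds change, the electronic energy at B3LYP-D3(BJ)/def2-SVP in the gas phase stands at 3.0 kcal/mol below the complex of the two partners; H4-N9 is 1.02 Å long (bond order 0.85), H3-C6 is 1.13 Å long (0.80), H4-N4 is 1.95 Å long (0.05), B3-H3 is 1.71 Å long (0.13). The point at 74% of that stretch is not the path's end: its energy stands 17.7 kcal/mol above the minimum at the product end of the path. The calculation finds a reaction energy of -20.7 kcal/mol in electronic energy between the minima at the two ends of the path at B3LYP-D3(BJ)/def2-SVP in the gas phase.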